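Question: how high is the barrier for the fragmentation `[CH:3](=[O:5])[CH2:6][NH:4][NH2:8]>>[O+:5]#[C-:3].[NH:4]=[CH2:6].[NH3:8]`, and how does the number depend on the level at which the energy is evaluated?

Answer. The reactant `[CH:3](=[O:5])[CH2:6][NH:4][NH2:8]` is a short chain. At one end stands the aldehyde group, made of C3, its hydrogen H3 and the oxygen O5. C3 is bonded to the methylene carbon C6, C6 to the nitrogen N4, and N4 to the terminal amino nitrogen N8. The products are `[C-:3]#[O+:5]`, `[CH2:6]=[NH:4]` and `[NH3:8]`, so the chain comes apart into three molecules in the same step. Three bonds break: C3-H3 breaks, C6-C3 breaks and N4-N8 breaks. One bond forms: N8-H3 forms, which carries the aldehyde hydrogen over to the amino nitrogen. As drawn, C6-N4 rises to a double bond, and the carbon-oxygen bond of the aldehyde group is drawn triple in the product. At the saddle point five of the six named atoms form a ring, and one bond that changes lies outside that ring.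

How much energy does it take to reach this saddle point, and where do the three fragments lie against the chain? A convention comes before any number: what follows is electronic energy at B3LYP-D3(BJ)/def2-SVP in the gas phase wherever nothing else is named, with each barrier counted from the minimum at the reactant end of the path. At the geometry's own level the optimised structures yield a barrier in electronic energy above the minimum at the reactant end of the path at B3LYP-D3(BJ)/def2-SVP in the gas phase that comes to 62.8 kcal/mol. For the step from end to end the same structures yield a reaction energy in electronic energy between the minima at the two ends of the path at B3LYP-D3(BJ)/def2-SVP in the gas phase that comes to -6.4 kcal/mol.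

What does the dispersion term contribute? A single point on these geometries with that term left out has a barrier in electronic energy above the minimum at the reactant end of the path at B3LYP/def2-SVP//B3LYP-D3(BJ)/def2-SVP in the gas phase that comes to 63.1 kcal/mol. Its reaction energy is a reaction energy in electronic energy between the minima at the two ends of the path at B3LYP/def2-SVP//B3LYP-D3(BJ)/def2-SVP in the gas phase that comes to -7.5 kcal/mol. As for the shift, at B3LYP-D3(BJ)/def2-SVP, in electronic energy, the D3(BJ) dispersion term moves the barrier, counted from the minimum at the reactant end of the path, by 0.3 kcal/mol, which counts as about the same.

What does the remaining level say? Here the computed values are a barrier in electronic energy above the minimum at the reactant end of the path at ωB97M-V/def2-TZVP//B3LYP-D3(BJ)/def2-SVP in the gas phase that comes to 72.2 kcal/mol and a reaction energy in electronic energy between the minima at the two ends of the path at ωB97M-V/def2-TZVP//B3LYP-D3(BJ)/def2-SVP in the gas phase that comes to -12.3 kcal/mol. Going from B3LYP-D3(BJ)/def2-SVP to ωB97M-V/def2-TZVP//B3LYP-D3(BJ)/def2-SVP, in electronic energy in the gas phase, raises the barrier, counted from the minimum at the reactant end of the path, by 9.5 kcal/mol.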